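A: Begin with what the forecaster could see. It had the two drawn structures, the list of bonds that change, the level and the medium. It had no energy, no length and no bond order from the calculation.

B: And the structures themselves?

A: The reactant is `C=C(O)C[C@H](C)C(=O)O`, with labels `C[C@@H:3](C[C:6](O)=[CH2:9])[C:8](=O)O`. The product is `C[C@H:3]1C[C@@:6]1(O)[CH2:9][C:8](=O)O`. C3 carries a methyl group and the carboxyl carbon C8. C6 carries the hydroxyl group and is doubly bonded to the methylene carbon C9.

B: So which bonds must move?

A: C3-C8 breaks. C8-C9 forms. C3-C6 forms and closes a three-membered ring in the product. The carboxyl group ends up on C9.

B: How did the forecaster reason toward a barrier?

A: The forecaster reasoned that no leaving group and no proton transfer would help the carboxyl carbon across. It thought that a carbon shift of this sort should be costly, and that closing the small ring would add further distortion. The forecaster argued that the hydroxyl group on C6 could steady some positive character there. It expected a high barrier all the same.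

B: And the geometry?

A: The forecaster pictured the migrating carbon partly detached from C3 and only partly bound to C9. It expected C3-C8 to be stretched beyond a normal single bond but still unsevered. It guessed that C8-C9 would be slightly longer still, since the forecaster judged the two partial bonds to be of like strength.

B: Where on the path did it place the saddle point?

A: The forecaster assumed the reaction to be roughly thermoneutral, so it expected a transition state near the middle of the path.

B: Now the calculation. What does the saddle point look like?

A: The reacting atoms form a ring of four atoms, and the optimised structure has a single imaginary frequency of 680i cm-1. For the bond that breaks, the starting value is a C3-C8 distance of 1.52 Å at the reactant end of the path, and the saddle point shows a C3-C8 distance of 1.91 Å at the transition state. The forecast of 2.15 Å for C3-C8 was 0.24 Å too long.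

B: And the bond to C9?

A: There the calculation finds a C8-C9 distance of 1.57 Å, against a C8-C9 distance of 1.51 Å at the product end of the path. On that length, the blind forecast of 2.20 Å for C8-C9 at the transition state was 0.63 Å too long.

B: The ring closure?

A: The third contact appears as a C3-C6 distance of 2.07 Å.

B: Lengths are one measure. What do the bond orders say?

A: A convention comes in here: by bond order is meant the Wiberg bond order in the IAO basis, by charge the IAO charge, at B3LYP-D3(BJ)/def2-SVP. By that measure C8-C9 has made 87% of its change in bond order at the transition state, and C3-C8 has made 38% of its change in bond order. For the ring bond, C3-C6 has made 21% of its change in bond order.

B: How do they average out?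

A: On average the three forming and breaking bonds stand at 49% of their change in bond order. As to the position of the saddle point, the blind forecast that the transition state would be central holds: the saddle point is central.

B: Then the energies. On what footing?

A: In what comes now, energies are given in electronic energy at ωB97M-V/def2-TZVP//B3LYP-D3(BJ)/def2-SVP in the gas phase, unless something else is named, and a barrier is counted from the minimum at the reactant end of the path. The two ends of the path are separated by a 9.3 kcal/mol reaction energy in electronic energy between the minima at the two ends of the path at ωB97M-V/def2-TZVP//B3LYP-D3(BJ)/def2-SVP in the gas phase. At this level the reaction is more uphill than the roughly thermoneutral one that the forecaster assumed.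

B: How high is the climb?

A: The computed path has a barrier of 73.0 kcal/mol in electronic energy above the minimum at the reactant end of the path at ωB97M-V/def2-TZVP//B3LYP-D3(BJ)/def2-SVP in the gas phase. The blind forecast of 52.0 kcal/mol for the barrier in electronic energy above the minimum at the reactant end of the path at ωB97M-V/def2-TZVP//B3LYP-D3(BJ)/def2-SVP in the gas phase was 21.0 kcal/mol too low.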